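`C1CCN(/[CH:3]=[CH:1]/[O:4][CH2:2][CH:8]=[CH2:5])C1`

A: Start with the ring of six atoms at the saddle point, a chair: C3, C1, O4, C2, C8 and C5. The reaction as drawn is `C1CCN(/[CH:3]=[CH:1]/[O:4][CH2:2][CH:8]=[CH2:5])C1>>C1CCN([C@@H:3]([CH2:5][CH:8]=[CH2:2])[CH:1]=[O:4])C1`.

B: Read the reactant for me. What stands on each of those atoms?

A: The pyrrolidine nitrogen is bonded to C3 and lies outside the six reacting atoms. C3 carries a double bond to C1, C1 is bonded to O4, O4 to the methylene carbon C2, C2 to C8, and C8 carries a double bond to the terminal methylene carbon C5. That is an open chain with C3 at one end and C5 at the other.

B: And those two ends meet?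

A: Yes. C3-C5 forms, and O4-C2 breaks. These are the one bond that forms and the one bond that breaks.

B: That leaves four bonds of the chain with a new order. Where do the double bonds go?

A: C1-O4 rises to a double bond, which gives the aldehyde group. C2-C8 rises to a double bond, which gives a terminal alkene with C2 as its methylene end. C3-C1 drops to a single bond, and C8-C5 drops to a single bond.

B: O4 is then the aldehyde oxygen, with no bond to C2. What becomes of the allyl carbons?

A: C5, C8 and C2 stay joined as an allyl group, now bonded to C3 through C5. The chain of the product runs O4, C1, C3, C5, C8, C2. C3 holds a hydrogen, the pyrrolidine nitrogen, C1 and C5, four different groups, and the product as drawn gives it one defined configuration.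

B: How high is the barrier to this step?

A: Each number in a solvent rests on single points at the gas-phase geometries, in electronic energy at B3LYP-D3(BJ)/def2-SVP, and is set against the gas phase; the barrier is counted from the minimum at the reactant end of the path; up to 0.5 kcal/mol counts as about the same. The calculation gives the step a barrier of 20.1 kcal/mol in the gas phase.

B: With the conductor-like model, acetonitrile lowers the barrier by 1.8 kcal/mol; toluene lowers it by 0.9 kcal/mol.

A: With SMD, acetonitrile lowers the barrier by 1.3 kcal/mol; toluene lowers it by 0.6 kcal/mol.

B: Which of the two continuum models is used, the conductor-like one or SMD, moves the barrier by no more than 0.5 kcal/mol for either solvent.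

A: Charges are IAO charges. The labelled atoms are the five carbons C1, C2, C3, C5 and C8 and the oxygen O4 of the chain: at them C3-C5 forms, O4-C2 breaks, C1-O4 rises to a double bond, C2-C8 rises to a double bond, C3-C1 drops to a single bond and C8-C5 drops to a single bond.

B: Signs aside, the labelled atoms bear 0.22 e more charge at the transition state than at the reactant end of the path. In every 100 steps computed alike whose labelled atoms bear over 0.10 e more charge, signs aside, at the transition state, acetonitrile in the conductor-like model lowers the barrier in 64, raises it in 15 and leaves it about the same in 21: this step belongs to the 64 with the lower barrier; in SMD acetonitrile lowers this step's barrier.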